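On the left of `C[C@@:7]1(c2cccc(F)c2)[CH:5]=[CH:4][O:9]1>>C/[C:7](c1cccc(F)c1)=[CH:5]/[CH:4]=[O:9]`, C7 carries a methyl group and a phenyl ring with one fluorine on it, and it is also tied to O9 and to C5. C5 and C4 each hold one hydrogen and share the double bond, and C4 is tied to O9. The starting material is a ring of four atoms, three carbons and one oxygen. The right-hand side has no such ring.

The step drawn here, read from left to right, is a four-electron ring opening of a 2H-oxete.

Reading the two drawings against each other, O9-C7 breaks, and that is the only bond that goes. C4-C5 drops to a single bond. C5-C7 rises to a double bond. O9-C4 rises to a double bond too, which leaves an aldehyde at C4. C7 keeps its methyl group and its aryl ring.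

A chemist looking at this wants to know a few things. How high is the climb to the saddle point? How much does that figure depend on the method used for the energy? And where does the step land relative to the starting ring? One saddle point can be quoted with several barriers, all of them correct, and it pays to say which one is meant.

What follows is electronic energy at ωB97M-V/def2-TZVP on geometries from B3LYP-D3(BJ)/def2-SVP in the gas phase wherever nothing else is named, with each barrier counted from the reactant at its lowest located minimum. On that footing, the step faces a barrier in electronic energy above the reactant at its lowest located minimum at ωB97M-V/def2-TZVP//B3LYP-D3(BJ)/def2-SVP in the gas phase that comes to 26.5 kcal/mol.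

Now the structures stay fixed while the method for the energy changes. On the geometries optimised at B3LYP-D3(BJ)/def2-SVP, the saddle point's and those of the minima on both sides, the barrier in electronic energy above the reactant at its lowest located minimum in the gas phase comes to 21.9 kcal/mol at B3LYP-D3(BJ)/def2-SVP, 29.3 kcal/mol at M06-2X/6-311+G(d,p), 26.1 kcal/mol at PBE0-D3(BJ)/def2-SVP, 28.2 kcal/mol at ωB97X-D/def2-SVP and 26.5 kcal/mol at ωB97M-V/def2-TZVP.

The level that built the geometries is the natural yardstick for the others, and each can be read against it in turn. Against that yardstick, in electronic energy in the gas phase, the change from B3LYP-D3(BJ)/def2-SVP to M06-2X/6-311+G(d,p)//B3LYP-D3(BJ)/def2-SVP raises the barrier, counted from the reactant at its lowest located minimum, by 7.4 kcal/mol. Next, in electronic energy in the gas phase, the change from B3LYP-D3(BJ)/def2-SVP to PBE0-D3(BJ)/def2-SVP//B3LYP-D3(BJ)/def2-SVP raises the barrier, counted from the reactant at its lowest located minimum, by 4.2 kcal/mol. For the third comparison, in electronic energy in the gas phase, the change from B3LYP-D3(BJ)/def2-SVP to ωB97X-D/def2-SVP//B3LYP-D3(BJ)/def2-SVP raises the barrier, counted from the reactant at its lowest located minimum, by 6.3 kcal/mol.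

That leaves the other end of the path, the open-chain aldehyde. How does it sit against the ring?

The step carries a reaction energy in electronic energy between the minima at the two ends of the path at ωB97M-V/def2-TZVP//B3LYP-D3(BJ)/def2-SVP in the gas phase that comes to -20.7 kcal/mol. The path also shows a reaction energy in electronic energy between the minima at the two ends of the path at B3LYP-D3(BJ)/def2-SVP in the gas phase that comes to -25.9 kcal/mol.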